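The structures in `CC(=O)/[CH:4]=[CH:3]/[CH:7]=[CH2:9].CCC[CH:1]=[O:2]>>CCC[C@H:1]1[C@@H:4](C(C)=O)[CH:3]=[CH:7][CH2:9][O:2]1` place an acetyl group on C4, at the start of a diene chain that runs through C3 and C7 to the methylene end C9, and a propyl chain on C1, the aldehyde carbon, whose oxygen is O2. As drawn, from left to right, this step is a hetero-Diels-Alder reaction of a diene with a heterodienophile. C4-C1 forms, C9-O2 forms, and a six-membered ring closes with O2 in it. C1-O2 drops to a single bond, C4-C3 drops to a single bond, C7-C9 drops to a single bond, and C3-C7 rises to a double bond.

The forecaster reasoned that the acetyl group on C4 would draw electron density from a diene that would have to donate into the carbonyl. It reasoned that an aldehyde would be a sluggish dienophile because its carbon-oxygen pi bond would be polarised and its frontier orbital high. From the structures one would expect an uncatalysed barrier above that of an all-carbon analogue. The forecaster argued that losing the strong carbonyl pi bond would make the reaction less exothermic than the carbocyclic analogue. It expected the conjugation between the acetyl group and the diene to be lost as well. One would then expect a reaction that still runs downhill.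

For the numbers, the level is ωB97M-V/def2-TZVP//B3LYP-D3(BJ)/def2-SVP in the gas phase, the energies are given in electronic energy and a barrier is counted from the separated molecules, unless something else is named. The saddle point lies at a barrier of 25.1 kcal/mol above the separated molecules, in electronic energy at ωB97M-V/def2-TZVP//B3LYP-D3(BJ)/def2-SVP in the gas phase. Concerning the height of this climb, the blind forecast of 30.0 kcal/mol for the barrier in electronic energy above the separated molecules at ωB97M-V/def2-TZVP//B3LYP-D3(BJ)/def2-SVP in the gas phase was 4.9 kcal/mol too high.

Other kinds of energy attach other numbers to the same saddle point. The zero-point correction brings a barrier of 27.4 kcal/mol above the separated molecules, in electronic energy with zero-point energy at ωB97M-V/def2-TZVP//B3LYP-D3(BJ)/def2-SVP in the gas phase. Thermal terms then give a barrier of 26.4 kcal/mol above the separated molecules, in enthalpy at ωB97M-V/def2-TZVP//B3LYP-D3(BJ)/def2-SVP in the gas phase. The step to free energy yields a barrier of 41.0 kcal/mol above the separated molecules, in free energy (harmonic, 1 atm) at ωB97M-V/def2-TZVP//B3LYP-D3(BJ)/def2-SVP in the gas phase. A different treatment of the low modes gives a barrier of 41.6 kcal/mol above the separated molecules, in free energy (low modes after Grimme, 1 atm) at ωB97M-V/def2-TZVP//B3LYP-D3(BJ)/def2-SVP in the gas phase. The standard state of a free energy for dissolved species is the reference concentration at which each species is taken to be present. On that footing the calculation has a barrier of 39.1 kcal/mol above the separated molecules, in free energy (harmonic, 1 M) at ωB97M-V/def2-TZVP//B3LYP-D3(BJ)/def2-SVP in the gas phase. The low-mode treatment then gives a barrier of 39.7 kcal/mol above the separated molecules, in free energy (low modes after Grimme, 1 M) at ωB97M-V/def2-TZVP//B3LYP-D3(BJ)/def2-SVP in the gas phase.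

The level of theory is the next thing to vary: on the geometries optimised at B3LYP-D3(BJ)/def2-SVP, the saddle point's and those of the minima on both sides, the barrier in electronic energy above the separated molecules in the gas phase comes to 20.4 kcal/mol at B3LYP-D3(BJ)/def2-SVP, 23.8 kcal/mol at B3LYP-D3(BJ)/def2-TZVP, 21.6 kcal/mol at M06-2X/6-31G(d), 23.7 kcal/mol at ωB97X-D/def2-SVP and 25.1 kcal/mol at ωB97M-V/def2-TZVP. The first comparison keeps the functional: set against B3LYP-D3(BJ)/def2-SVP, B3LYP-D3(BJ)/def2-TZVP//B3LYP-D3(BJ)/def2-SVP raises the barrier, counted from the separated molecules, by 3.4 kcal/mol; both barriers are in electronic energy in the gas phase. The second keeps the basis set: set against B3LYP-D3(BJ)/def2-SVP, ωB97X-D/def2-SVP//B3LYP-D3(BJ)/def2-SVP raises the barrier, counted from the separated molecules, by 3.3 kcal/mol; both barriers are in electronic energy in the gas phase. The third changes both: set against B3LYP-D3(BJ)/def2-SVP, M06-2X/6-31G(d)//B3LYP-D3(BJ)/def2-SVP raises the barrier, counted from the separated molecules, by 1.2 kcal/mol; both barriers are in electronic energy in the gas phase.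

The step ends in the ring product. The path has a -19.3 kcal/mol reaction energy between the minima at the two ends of the path, in electronic energy at ωB97M-V/def2-TZVP//B3LYP-D3(BJ)/def2-SVP in the gas phase. The same path has a -16.1 kcal/mol reaction energy between the minima at the two ends of the path, in electronic energy at B3LYP-D3(BJ)/def2-SVP in the gas phase. The step has a -24.1 kcal/mol reaction energy between the separate, relaxed molecules of the two sides, in electronic energy at ωB97M-V/def2-TZVP//B3LYP-D3(BJ)/def2-SVP in the gas phase. The blind forecast of -20.0 kcal/mol for the reaction energy in electronic energy between the separate, relaxed molecules of the two sides at ωB97M-V/def2-TZVP//B3LYP-D3(BJ)/def2-SVP in the gas phase was 4.1 kcal/mol too high.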